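`COC(=O)[CH:1]=[N+:5]=[N-:9].COC(C[C:2]#[CH:6])OC`

You asked how high the barrier of this step really is, when one saddle point seems to carry so many numbers.

Let us begin with the structures as drawn. C1 carries the ester group and one hydrogen. It is bonded to N5, which is bonded to N9, so these three atoms make up the diazo unit. On the other molecule, C6 is the terminal alkyne carbon with its hydrogen, and C2, the inner alkyne carbon, bears a methylene group leading to a carbon with two methoxy groups. The whole step reads `COC(=O)[CH:1]=[N+:5]=[N-:9].COC(C[C:2]#[CH:6])OC>>COC(=O)[C@@H:1]1[N:5]=[N:9][CH:6]=[C:2]1CC(OC)OC`. The step drawn here, read from left to right, is a 1,3-dipolar cycloaddition of a diazo compound to an alkyne. Two bonds form, C1-C2 and N9-C6. C1-N5 drops to a single bond, and C2-C6 drops from a triple to a double bond. The product holds a five-membered ring.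

Before any calculation, what would one say from these structures alone? The forecaster reasoned that a rather stabilized dipole and an electron-neutral alkyne would decide the height of the barrier. The forecaster reasoned that turning one pi bond of the alkyne and the cumulated dipole into two sigma bonds should release energy. It expected the lost conjugation between the ester and the former dipole to take back part of that.

Now for a first number, and with it a convention. Here the level is ωB97M-V/def2-TZVP//B3LYP-D3(BJ)/def2-SVP in the gas phase, energies are told in electronic energy and a barrier is measured from the separated molecules, save where something else is named. On that footing, the calculation arrives at a barrier that comes to 18.9 kcal/mol in electronic energy above the separated molecules at ωB97M-V/def2-TZVP//B3LYP-D3(BJ)/def2-SVP in the gas phase. The blind forecast of 18.5 kcal/mol for the barrier in electronic energy above the separated molecules at ωB97M-V/def2-TZVP//B3LYP-D3(BJ)/def2-SVP in the gas phase was 0.4 kcal/mol too low, which counts as a hit.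

Let us walk through the kinds of energy for this same saddle point. With zero-point energy included, the saddle point shows a barrier that comes to 20.0 kcal/mol in electronic energy with zero-point energy above the separated molecules at ωB97M-V/def2-TZVP//B3LYP-D3(BJ)/def2-SVP in the gas phase. Enthalpy then brings a barrier that comes to 19.6 kcal/mol in enthalpy above the separated molecules at ωB97M-V/def2-TZVP//B3LYP-D3(BJ)/def2-SVP in the gas phase. Free energy comes next with a barrier that comes to 32.8 kcal/mol in free energy (harmonic, 1 atm) above the separated molecules at ωB97M-V/def2-TZVP//B3LYP-D3(BJ)/def2-SVP in the gas phase. The harmonic count at the other standard state gives a barrier that comes to 30.9 kcal/mol in free energy (harmonic, 1 M) above the separated molecules at ωB97M-V/def2-TZVP//B3LYP-D3(BJ)/def2-SVP in the gas phase. The treatment of low modes after Grimme gives each vibration an entropy between that of a harmonic oscillator and that of a free rotor, the softer the vibration the closer to the rotor, while zero-point energy and enthalpy stay harmonic. That treatment yields a barrier that comes to 33.9 kcal/mol in free energy (low modes after Grimme, 1 atm) above the separated molecules at ωB97M-V/def2-TZVP//B3LYP-D3(BJ)/def2-SVP in the gas phase. Its partner at the other standard state is a barrier that comes to 32.1 kcal/mol in free energy (low modes after Grimme, 1 M) above the separated molecules at ωB97M-V/def2-TZVP//B3LYP-D3(BJ)/def2-SVP in the gas phase.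

So far every count has started from the separated molecules. The second starting point is the complex that the two partners form. Counted from there, the calculation reaches a barrier that comes to 26.0 kcal/mol in electronic energy above the complex of the two partners at ωB97M-V/def2-TZVP//B3LYP-D3(BJ)/def2-SVP in the gas phase. How far apart do the two zeros lie? Counted from the complex of the two partners the barrier in electronic energy at B3LYP-D3(BJ)/def2-SVP in the gas phase is 10.3 kcal/mol higher than counted from the separated molecules. Keep basis-set superposition in mind: with a double-zeta basis, partners that sit close use each other's basis functions, so the complex and the saddle point both come out a few kcal/mol too low relative to the separated molecules.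

Where does the step lead? The path closes with a reaction energy that comes to -42.7 kcal/mol in electronic energy between the minima at the two ends of the path at ωB97M-V/def2-TZVP//B3LYP-D3(BJ)/def2-SVP in the gas phase. The same path also shows a reaction energy that comes to -38.1 kcal/mol in electronic energy between the minima at the two ends of the path at B3LYP-D3(BJ)/def2-SVP in the gas phase. The two sides give a reaction energy that comes to -51.6 kcal/mol in electronic energy between the separate, relaxed molecules of the two sides at ωB97M-V/def2-TZVP//B3LYP-D3(BJ)/def2-SVP in the gas phase. The blind forecast of -42.0 kcal/mol for the reaction energy in electronic energy between the separate, relaxed molecules of the two sides at ωB97M-V/def2-TZVP//B3LYP-D3(BJ)/def2-SVP in the gas phase was 9.6 kcal/mol too high.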